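Here are the bonds you have to make and break, labelled in this reaction: `C1[C@@H](Oc2c1cc(/[CH:9]=[N:1]\c1ccc(F)cc1)cc2)C(C)(C)O.[OH:10][C:7](=O)[C@@H]1CCC[N:6]1[C:3]1CCOC[CH:5]=1>>c1c(F)ccc([NH:1][C@@H:9]([C@H:5]2COCC/[C:3]2=[N+:6]2\CCC[C@H]2[C:7](=O)[O-:10])c2cc3C[C@H](C(C)(C)O)Oc3cc2)c1`. Two bonds form, C9-C5 and N1-H10, and one breaks, H10-O10. What do the two molecules bring? In the substrate C9 and N1 share a double bond, and a fluorophenyl ring sits on N1. In the pyranone proline enamine C3 and C5 share a double bond, N6 sits on C3, and H10 sits on O10 of the acid group. That partner carries a six-membered ring with one oxygen and a five-membered ring with one nitrogen. Now compare the two sides: C3-C5 drops to a single bond, N6-C3 turns into a double bond, C9-N1 becomes single, and O10-C7 gains double-bond character. In the product N6 bears a formal positive charge and O10 a formal negative one. As drawn, the step is an addition of a proline enamine to an imine.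

How large is the barrier? In which kind of energy do you quote it, and from where do you count it? Let us fix the terms: values are gas-phase electronic energy, measured from the isolated molecules, unless said otherwise. A neural network potential named OrbMol v2 supplied both energies and geometries. Begin with the bare electronic energy. The computation returns a barrier of 8.0 kcal/mol in electronic energy above the separate molecules. The path began from one initial conformer.

Does that number change with the kind of energy? Take free energy, with the low modes treated after Grimme. That treatment places each vibration between an oscillator and a free rotor, and the softer the vibration, the closer it comes to the rotor. The saddle point now shows a barrier of 25.7 kcal/mol in free energy (low modes after Grimme, at 298 K and 1 atm) above the separated molecules. The barrier measured from the isolated molecules goes up by 17.7 kcal/mol once free energy replaces electronic energy.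

And from where do you count? You have two zeros to choose from here. Move the zero, and the saddle point shows a barrier of 24.1 kcal/mol in electronic energy above the partners' complex. Counting from the two partners' complex instead of the isolated molecules puts 16.1 kcal/mol on the electronic barrier. In free energy the saddle point then shows a barrier of 26.1 kcal/mol in free energy above the complex of both partners.

Where does the step lead? It has a reaction energy of 6.7 kcal/mol in electronic energy between the path's two minima (the zero here is the complex, not the separate molecules). The potential stands in for ωB97M-V in def2-TZVPD. The energy of the saddle point was lowered by three tenths of a kcal/mol, to agree with DFT on similar steps. Zero-point energy is missing from the electronic energies, while a hydrogen moves in this step.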